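Let's walk through this case together. Begin with what the forecaster could see: the structures, the bonds that change, the level of theory and the medium. What could it not see? Any number from the calculation, and for the moment you stand in the same place. Here is the step as drawn: `C[N:1]1[CH:3]=[C:8](C2CC2)[C:6](=O)[C:5]1=[O:9]>>C/[N:1]=[CH:3]/[C:8](C1CC1)=[C:6]=O.[C-:5]#[O+:9]`. As drawn, from left to right, this step is a loss of carbon monoxide from a pyrrole-2,3-dione to an imidoylketene.

Read the left side with me. The ring has five atoms. N1 carries a methyl group and is bonded to C3 and to C5. C3 is double-bonded to C8, and C8 bears the cyclopropyl group. C6 and C5 are neighbouring carbonyl carbons. Which bonds must go? N1-C5 and C5-C6 break, and C5 leaves with its oxygen O9 as carbon monoxide, with C5-O9 rising to a triple bond. What remains opens into a chain: N1-C3 rises to a double bond, C8-C3 drops to a single bond, and C6-C8 rises to a double bond, so C6 ends as the ketene carbon.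

How would you reason from there? The forecaster reasoned that C5-C6 would be weakened by repulsion between the two carbonyl dipoles. It thought that the lone pair on the methylated nitrogen would give N1-C5 amide character and make that bond resist stretching. The saddle point should therefore show C5-C6 stretched almost to breaking, with N1-C5 stretched to a lesser degree. The forecaster reasoned that opening the ring would give up the amide stabilisation and cost enthalpy. That should place the transition state late, with a structure close to the open-chain ketene and a carbon monoxide almost detached. The forecaster argued that the conjugation of the product would take something off the barrier.

Now to the calculation, and to the saddle point itself. The optimised structure has a single imaginary frequency of 220i cm-1. Along the path the bonds change in one stage.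

What happens to the bond from the nitrogen to the leaving carbon? The calculation has N1-C5 at 1.39 Å at the reactant end of the path, then N1-C5 at 2.10 Å at the transition state. The forecast of 1.72 Å for N1-C5 turned out 0.38 Å too short.

Turn to the bond between the two carbonyl carbons. The optimised structures have C5-C6 at 1.57 Å at the reactant end of the path, then C5-C6 at 2.20 Å at the transition state. The forecast of 2.05 Å for C5-C6 turned out 0.15 Å too short, which counts as a hit.

How far have the bonds come? Bond orders are Wiberg bond orders in the IAO basis and charges are IAO charges, at B3LYP-D3(BJ)/def2-SVP. The bond order of N1-C5 at the transition state, 0.31, and that of C5-C6, 0.29, are about the same. Along the chain, the saddle point has an N1-C3 bond order of 1.73 at the transition state, a C6-C8 bond order of 1.46 and a C8-C3 bond order of 1.17. The leaving carbon monoxide has a C5-O9 bond order of 2.33. N1-C5 stands at 74% of its change in bond order, and C5-C6 stands at 67% of its change in bond order. On average the two breaking bonds stand at 71% of their change in bond order. The blind forecast that the transition state would be late holds: the saddle point is late.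

What remains is the enthalpy. Unless something else is named, barriers are counted from the minimum at the reactant end of the path and given in enthalpy, in the gas phase, at ωB97M-V/def2-TZVP//B3LYP-D3(BJ)/def2-SVP. For the whole step the calculation has a 25.5 kcal/mol reaction energy at ωB97M-V/def2-TZVP//B3LYP-D3(BJ)/def2-SVP in the gas phase, in enthalpy, between the minima at the two ends of the path. How high is the climb? The path has to cross a 41.0 kcal/mol barrier at ωB97M-V/def2-TZVP//B3LYP-D3(BJ)/def2-SVP in the gas phase, in enthalpy, above the minimum at the reactant end of the path. The blind forecast of 38.0 kcal/mol for the barrier in enthalpy above the minimum at the reactant end of the path at ωB97M-V/def2-TZVP//B3LYP-D3(BJ)/def2-SVP in the gas phase turned out 3.0 kcal/mol too low.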